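We put the two partners on the board: the nitrone `C/[N+:3]([O-:9])=[CH:8]/C1CC1` and the alkyne `FC[C:6]#[CH:1]`. The nitrone carries a methyl group on N3 and a cyclopropyl group on C8. The alkyne has a terminal carbon, C1, and an inner carbon, C6, and the substituent hangs on C6. Joined up, the reaction as drawn is `C/[N+:3]([O-:9])=[CH:8]/C1CC1.FC[C:6]#[CH:1]>>C[N:3]1[O:9][CH:1]=[C:6](CF)[C@@H:8]1C1CC1`. Two bonds form, C8-C6 and O9-C1. The product holds a five-membered ring with one nitrogen and one oxygen in it.

Now we make the one change: we keep the nitrone and swap the alkyne for `FC(F)C[C:6]#[CH:1]`. Both members keep a methylene on C6. In the fluoro member that methylene bears the fluorine itself. In the difluoromethyl member it bears a difluoromethyl group, with its two fluorines one carbon out. The change sits on the carbon next to C6, an atom that gains a bond.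

What would one make of this from the drawing alone? The forecaster reasoned that a nitrone should pair poorly with an alkyne carrying only an alkyl chain. It reasoned that pulling electron density out of the alkyne should bring the two partners closer in energy and lower the barrier. It thought both groups would do this by induction. The forecaster argued that induction would fall off sharply with each intervening bond. It judged that two fluorines one bond out would pass less to C6 than one fluorine on the propargylic carbon. The forecaster expected the fluoro member to have the lower barrier by a small gap.

Unless the sentence names something else, read every energy as electronic energy at ωB97M-V/def2-TZVP on geometries from B3LYP-D3(BJ)/def2-SVP in the gas phase and every barrier as measured from the separated molecules. The blind forecast that the fluoro member would have the lower barrier holds: the barrier in electronic energy above the separated molecules at ωB97M-V/def2-TZVP//B3LYP-D3(BJ)/def2-SVP in the gas phase for the fluoro member, 9.5 kcal/mol, is lower than that for the difluoromethyl member, 13.1 kcal/mol. As for the size of the gap, the blind forecast of 1.2 kcal/mol for the gap by which the fluoro member would lie below the other, both barriers taken in electronic energy above the separated molecules at ωB97M-V/def2-TZVP//B3LYP-D3(BJ)/def2-SVP in the gas phase, came out 2.4 kcal/mol too small. In the calculation, then, the barrier in electronic energy above the separated molecules at ωB97M-V/def2-TZVP//B3LYP-D3(BJ)/def2-SVP in the gas phase of the difluoromethyl member lies 3.6 kcal/mol above that of the fluoro member.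

We turn to the two transition states, and the charges are IAO charges and the bond orders are of Wiberg's kind, in the IAO basis, at B3LYP-D3(BJ)/def2-SVP. The change stands next to C6, and we take the bond at that atom, C8-C6, and then O9-C1. At the transition state of the fluoro member, O9-C1 and C8-C6 are about equally far along, and C8-C6 and O9-C1 are about equally far along at the transition state of the difluoromethyl member. Along the path, the transition state is early in both members. The two members are about the same in the share of its change in bond order that C8-C6 has made, the share of its change in bond order that O9-C1 has made, the charge on C8, the charge on O9 and the charge on C1, all at the transition state. Then the atom next to the change: the calculation shows a charge of -0.14 e on C6 at the transition state of the fluoro member beside a charge of -0.12 e on C6 at the transition state of the difluoromethyl member.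

At the product end of the step, the reaction energy in electronic energy between the separate, relaxed molecules of the two sides at ωB97M-V/def2-TZVP//B3LYP-D3(BJ)/def2-SVP in the gas phase for the fluoro member, -52.1 kcal/mol, is lower than that for the difluoromethyl member, -50.3 kcal/mol. A last pair of barriers closes the board: the barrier in electronic energy above the separated molecules at B3LYP-D3(BJ)/def2-SVP in the gas phase for the difluoromethyl member, 7.7 kcal/mol, is higher than that for the fluoro member, 3.8 kcal/mol.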